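`[H]/N=N/C(=C)[NH:7][CH:5]=O`

Four atoms make up the ring in which the bonds change at the saddle point: N7, C5, H5 and H7. In the reactant `[H]/N=N/C(=C)[NH:7][CH:5]=O` the nitrogen N7 carries H7 and is joined to the formyl carbon C5, which carries H5 and a doubly bonded oxygen. The other substituent on N7 is a vinyl carbon that also holds the diazene group; nothing in that part of the molecule is redrawn. The two hydrogens stand on neighbouring atoms, and the products are `[H][H]` and `[H]/N=N/C(=C)[N:7]=[C:5]=O`. Reading from one side of the arrow to the other, the bond C5-H5 breaks and the bond N7-H7 breaks, while H7-H5 forms as the new bond of the hydrogen molecule. The bond N7-C5, drawn single in the formamide, rises to a double bond in the product, where C5 is doubly bonded to nitrogen on one side and to oxygen on the other. The whole change is written as `[H]/N=N/C(=C)[NH:7][CH:5]=O>>[H][H].[H]/N=N/C(=C)[N:7]=[C:5]=O`.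

The saddle point and the minima on both sides of it were optimised at B3LYP-D3(BJ)/def2-SVP in the gas phase. Three further levels were then applied as single points to these same structures. Two questions are open. How high is the barrier for pushing two hydrogens out of adjacent positions through this ring? And by how much does the number differ when the level is exchanged while the structures stay as they are?

A convention comes before any energy: the level is B3LYP-D3(BJ)/def2-SVP in the gas phase and the energies are given in electronic energy, unless something else is named; a barrier is counted from the minimum at the reactant end of the path.

The shifts are taken with the level of the geometries as the reference. The opening comparison leaves out the dispersion term and keeps everything else in the name: set against B3LYP-D3(BJ)/def2-SVP, B3LYP/def2-SVP//B3LYP-D3(BJ)/def2-SVP moves the barrier, counted from the minimum at the reactant end of the path, by 0.1 kcal/mol, which counts as about the same, both in electronic energy in the gas phase. Next in the series is a level that differs in both parts of its name: set against B3LYP-D3(BJ)/def2-SVP, M06-2X/def2-TZVP//B3LYP-D3(BJ)/def2-SVP raises the barrier, counted from the minimum at the reactant end of the path, by 2.9 kcal/mol, both in electronic energy in the gas phase. The remaining level shares its basis set with the previous one: set against B3LYP-D3(BJ)/def2-SVP, ωB97M-V/def2-TZVP//B3LYP-D3(BJ)/def2-SVP raises the barrier, counted from the minimum at the reactant end of the path, by 1.3 kcal/mol, both in electronic energy in the gas phase.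

With the shifts stated, the barriers themselves can be set out: with the saddle point and the minima on both sides kept as optimised at B3LYP-D3(BJ)/def2-SVP, the barrier in electronic energy above the minimum at the reactant end of the path in the gas phase comes to 84.9 kcal/mol at B3LYP-D3(BJ)/def2-SVP, 85.0 kcal/mol at B3LYP/def2-SVP, 87.8 kcal/mol at M06-2X/def2-TZVP and 86.2 kcal/mol at ωB97M-V/def2-TZVP.

The reaction energies belong to the same structures and are taken in the same order of levels. At the level of the geometries the calculation finds a reaction energy in electronic energy between the minima at the two ends of the path at B3LYP-D3(BJ)/def2-SVP in the gas phase that comes to 28.6 kcal/mol. Leaving out the dispersion term yields a reaction energy in electronic energy between the minima at the two ends of the path at B3LYP/def2-SVP//B3LYP-D3(BJ)/def2-SVP in the gas phase that comes to 27.6 kcal/mol. The third level in the series has a reaction energy in electronic energy between the minima at the two ends of the path at M06-2X/def2-TZVP//B3LYP-D3(BJ)/def2-SVP in the gas phase that comes to 27.6 kcal/mol. For the fourth level the computed result is a reaction energy in electronic energy between the minima at the two ends of the path at ωB97M-V/def2-TZVP//B3LYP-D3(BJ)/def2-SVP in the gas phase that comes to 28.7 kcal/mol.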